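The ring of reacting atoms at the saddle point of `C[NH:9][CH:6](C)[CH:4]=O>>C/[N:9]=[CH:6]/C.O=[CH2:4]` has four members: H9, N9, C6 and C4. A class here gathers steps in which the same bonds change; in this step a carbon-hydrogen bond forms, a carbon-carbon bond breaks, a hydrogen-nitrogen bond breaks and a carbon-nitrogen single bond becomes a double bond; its fellow members are steps that start from one molecule, from two public data sets, recomputed here. For the class it counts which bonds change and which of them share an atom, nothing else in the molecule; no member has more than 9 non-hydrogen atoms. The reactant `C[NH:9][CH:6](C)[CH:4]=O` is an open-chain aldehyde whose neighbouring carbon carries a methylamino group, and no atom in it bears a formal charge. Its aldehyde carbon, C4, bears the oxygen, one hydrogen and C6. C6 bears a methyl group, one hydrogen, C4 and N9. N9 is a secondary amine nitrogen: it bears a methyl group, C6 and H9. On the nitrogen side, N9-H9 breaks. On the carbon side, C4-H9 forms, a new bond between the amine hydrogen and the aldehyde carbon. C6-C4 breaks, and this cut divides the carbon chain, giving two neutral molecules from one. C6-N9 rises to a double bond. One product is the imine `C/[CH:6]=[N:9]/C`, in which N9 bears no hydrogen. The other is formaldehyde, `[CH2:4]=O`, in which C4 bears the oxygen and two hydrogens, one of them the former H9. In this class one molecule passes through the saddle point; level, geometries and harmonic frequencies: B3LYP-D3(BJ)/def2-SVP, gas phase; both barriers count from the minimum at the reactant end of the path. No vibration is ever at rest; what all of them keep at absolute zero is the zero-point energy, and its change enters the barrier. With zero-point energy the barrier of this step reads 74.0 kcal/mol, in electronic energy 77.8 kcal/mol: they differ by the correction, -3.8 kcal/mol. Four in five of 163 counted steps of the class show a correction from -6.6 kcal/mol to -3.5 kcal/mol, median -5.1 kcal/mol; this step's correction lies inside that range. On a further step of the class take 5.1 kcal/mol off the electronic barrier and keep a margin of 1.6 kcal/mol: that held in at least four of five counted steps. Here: 72.7 kcal/mol with the median correction, 74.0 kcal/mol by the calculation: 1.3 kcal/mol apart, inside the margin.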